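The core of this molecule is a thiophene, with a carboxylic acid and a phenyl ring on the carbons that flank the sulfur and a triazole on the carbon next to the acid-bearing one, and the triazole in turn carries a cyclohexane: `c1c(-c2sc(C(O)=O)c(-c3[n:3]([C@H:4]4[CH2:6][CH2:2][C@@H:1]([CH2:5][CH2:8]4)[CH3:7])nnc3)c2)cccc1`. A neural network potential named OrbMol v2 yielded both geometries and energies. The triazole joins the thiophene through a ring carbon, and the neighbouring triazole nitrogen, N3, is bonded to C4 of the cyclohexane. That cyclohexane, C1-C2-C6-C4-C8-C5, is the part that moves, and the thiophene, phenyl and acid travel with the triazole as one passenger on N3. No bond forms or breaks: this is a cyclohexane ring passing out of its chair. C1 holds the methyl C7, and it lies across the ring from C4, while C2, C6, C8 and C5 carry hydrogens alone. The drawing leaves several things open. Where do C7 and N3 stand in the chair? Which form does the ring reach on leaving it? How does the total pucker of the ring run across the chair, the transition state and the boat-like form? What does the journey cost in each direction, and where does the final form sit against the start? The potential aims to copy ωB97M-V with def2-TZVPD. In the chair, C7 on C1 is equatorial and N3 on C4 is equatorial. The two minima are a chair and a boat-like form. The total pucker of the ring is 0.58 Å in the chair, 0.58 Å in the transition structure and 0.71 Å in the boat-like form. Gas-phase electronic energy is meant, counted from the starting form. The cyclohexane pays a climb of 11.4 kcal/mol to the saddle point. One initial conformer lies behind the barrier. Counted from the start, the final form is 7.8 kcal/mol higher, and the boat-like form faces a barrier of 3.6 kcal/mol for the way back. Other ways out of this chair, and the other chair, were not computed.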